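Which bonds have to be made and broken in `C/[N:9]=[N+:3](\C)[N-:4]C(=O)C(F)F.[CH:8]#[CH:5]>>C[N:9]1[N:3](C)[N:4](C(=O)C(F)F)[CH:5]=[CH:8]1`? Two bonds form, N9-C8 and N4-C5, and each joins an end of the nitrogen chain to a carbon of the triple bond. No bond breaks. N9-N3 drops to a single bond. C8-C5 is triple on the left of the arrow and double on the right.

What does the chain look like as drawn? Three nitrogens lie in a row: N9, N3, N4. N9 bears a methyl group and is doubly bonded to N3. N3 bears the second methyl group and a formal positive charge. N4 bears a formal negative charge and the difluoroacetyl group, whose carbonyl carbon is the atom attached to N4.

Which way round does the partner add? In acetylene, `[CH:8]#[CH:5]`, each of C8 and C5 holds one hydrogen, so swapping them gives the same product once the labels are dropped.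

What has the product become? `C[N:9]1[CH:8]=[CH:5][N:4](C(=O)C(F)F)[N:3]1C` is a five-membered ring of N9, N3, N4, C5 and C8, closed by the two new bonds. C8 is joined to N9, C5 is joined to N4, and C5 and C8 share the one double bond of the ring. Each nitrogen holds three single bonds: N9 to its methyl group, N3 and C8; N3 to its methyl group, N9 and N4; N4 to the carbonyl carbon, N3 and C5. No atom of the product bears a formal charge as drawn.

What do the reacting atoms make at the saddle point? There N9, N3, N4, C5 and C8 form a ring of five atoms. N3 stands between N9 and N4 in that ring and gains no new bond of its own.

Each number in a solvent rests on single points at the gas-phase geometries, in electronic energy at B3LYP-D3(BJ)/def2-SVP, and is set against the gas phase; the barrier is counted from the complex of the two partners; up to 0.5 kcal/mol counts as about the same. The calculation gives the step a barrier of 12.5 kcal/mol in the gas phase. For acetonitrile, the conductor-like model raises the barrier by 1.5 kcal/mol; SMD raises it by 0.9 kcal/mol. For toluene, the conductor-like model raises the barrier by 0.8 kcal/mol; SMD lowers it by 0.2 kcal/mol: the second counts as about the same as in the gas phase. Acetonitrile leaves the barrier 0.7 kcal/mol above where toluene leaves it, both in the conductor-like model.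

The charges are IAO charges. The labelled atoms are N9, N3 and N4 of the nitrogen chain and C8 and C5 of the triple bond; at them N9-C8 and N4-C5 form, N9-N3 drops to a single bond, and C8-C5 goes from triple to double. The labelled atoms bear 0.29 e less charge, whatever its sign, at the transition state than at the reactant end of the path. Of every 100 steps computed alike whose labelled atoms bear over 0.10 e less charge, signs aside, at the transition state, acetonitrile in the conductor-like model lowers the barrier in 30, leaves it about the same in 35 and raises it in 35: this step is one of the 35 with the higher barrier; in SMD acetonitrile raises this step's barrier.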